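`C[S@:6]([CH2:3][C:7](c1cccc(C#N)c1)=[CH2:9])=[O:8]`

The ring of atoms in which the bonds change has five members at the saddle point, S6, C3, C7, C9 and O8, and each of them can be picked out in the reaction as drawn: `C[S@:6]([CH2:3][C:7](c1cccc(C#N)c1)=[CH2:9])=[O:8]>>C[S:6][O:8][CH2:9][C:7](c1cccc(C#N)c1)=[CH2:3]`.

The step drawn here, read from left to right, is a [2,3]-sigmatropic rearrangement of an allylic sulfoxide or selenoxide (the Mislow-Evans type).

What is the starting molecule? It is an allylic sulfoxide. Its sulfur, S6, carries three partners: a methyl group, the oxygen O8, drawn with a double bond, and the methylene carbon C3. C3 is bonded to C7, and C7 is joined by a double bond to the terminal methylene carbon C9. The sulfur is drawn with a defined configuration.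

What is the product? It is an isomer of the starting molecule, a sulfenate ester. S6 now carries the methyl group and a single bond to O8, O8 is bonded to C9, C9 is bonded to C7, and C7 is joined by a double bond to C3, which has become the terminal methylene carbon. The sulfur in this structure is drawn with no configuration mark.

Which bonds change? One bond forms: C9-O8 is the new bond, and it joins the oxygen to the other end of the three-carbon unit. One bond breaks: C3-S6 is lost, and the three-carbon unit leaves the sulfur. The remaining three bonds stay in place and change their order. C7-C3 rises to a double bond, C9-C7 drops to a single bond, and S6-O8 drops to a single bond. Sulfur and oxygen therefore remain joined on both sides of the arrow.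

What does this step bear at the reacting atoms? The central carbon C7 carries a phenyl group, attached directly, and this is the one substituent on the three-carbon unit. The phenyl group stands next to both C3 and C9, and it bears a cyano group meta to C7. The carbon and nitrogen of the cyano group lie outside the five reacting atoms. C3 and C9 each carry two hydrogens in both structures. The methyl group on S6 stays on sulfur on both sides of the arrow.

At B3LYP-D3(BJ)/def2-SVP in the gas phase: electronic energies, counted from the minimum at the reactant end of the path; a bond's progress is the share made of its change in Wiberg bond order between the path's two ends. The barrier comes to 11.8 kcal/mol, the reaction energy to -10.9 kcal/mol. At the saddle point C9-O8 measures 2.06 Å (bond order 0.37) and C3-S6 measures 2.45 Å (bond order 0.38).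

45%: so far, on the mean, the two forming and breaking bonds have come at the saddle point; over 43 steps of the class, computed alike, the median is 45%, and the middle eight tenths run from 39% to 48%: this step lies inside that span. Up to a reaction energy of -10.6 kcal/mol, their median, these steps make up the more downhill half, with saddle points at a median of 42%; the other half at 47%: in this class the bonds have come less far at the saddle points of the more downhill steps; this step is of the more downhill half. Three classes, computed alike and ordered by their median reaction energies, each with that median and, behind it, the median of how far the bonds have come at its saddle points: a 1,2-shift of hydrogen in a singlet carbene, 74 steps: -53.6 kcal/mol, 48%; this step's class, 43 steps: -10.6 kcal/mol, 45%; a cheletropic loss of sulfur dioxide from a 3-sulfolene to a diene, 485 steps: +1.0 kcal/mol, 54%. On a next step of this step's class allow for 6 points to either side of the class's median: eight of ten or more of its steps lie within that; less far the more downhill that next step is. Oxidised sulfur needs a larger basis than def2-SVP. On the same geometries the more reliable ωB97M-V/def2-TZVP gives this step a barrier of 24.3 kcal/mol and a reaction energy of +0.1 kcal/mol. At ωB97M-V/def2-TZVP the median reaction energy for this step's class would be about -2 kcal/mol in place of -10.6 kcal/mol. At ωB97M-V/def2-TZVP the median reaction energy for the cheletropic loss of sulfur dioxide from a 3-sulfolene to a diene would be about +14 kcal/mol in place of +1.0 kcal/mol. In solution an allylic sulfoxide is as a rule more stable than its sulfenate, so that rearrangement usually runs slightly uphill.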